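`O=[C:5]=[CH:2]Cl.COc1ccccc1[CH:4]=[O:3]>>COc1ccccc1[C@@H:4]1[C@@H:2](Cl)[C:5](=O)[O:3]1`

`O=[C:5]=[CH:2]F.COc1ccccc1[CH:4]=[O:3]>>COc1ccccc1[C@H:4]1[C@H:2](F)[C:5](=O)[O:3]1`

Each of the two reactions drawn here, read from left to right, is a [2+2] cycloaddition of a ketene with a carbonyl compound to a beta-lactone.

Both reactions share one aldehyde, a benzaldehyde with a methoxy group on the ring carbon next to the one bearing the formyl group; its carbonyl unit consists of C4 and O3. The other molecule in each case is a ketene, with C5 as its central carbon, doubly bonded to its own oxygen and to C2. Two bonds form in each reaction: C2-C4 joins the terminal ketene carbon to the carbonyl carbon of the aldehyde, and C5-O3 joins the central ketene carbon to the carbonyl oxygen. As drawn, C2-C5 drops to a single bond, and C4-O3 drops to a single bond. The aromatic ring and its methoxy group lie outside these bond changes. The one group that is changed sits directly on C2, a reacting atom that also carries a hydrogen: the chloro member has chlorine there, the fluoro member fluorine. Each product contains a four-membered lactone ring of one oxygen and three carbons. In both, the halogen-bearing ring carbon lies between the lactone carbonyl carbon and the ring carbon bearing the methoxyphenyl group.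

Both members' barriers are counted from the separated molecules; the geometries come from B3LYP-D3(BJ)/def2-SVP for both levels; the barriers are given in electronic energy, in the gas phase; at 1.0 kcal/mol or less a gap counts as too close to call. The chloro member comes to a barrier of 6.5 kcal/mol at B3LYP-D3(BJ)/def2-SVP, the fluoro member to one of 2.9 kcal/mol, a gap of 3.6 kcal/mol with the fluoro member as the lower. At B3LYP-D3(BJ)/def2-TZVP, the chloro member has a barrier of 8.7 kcal/mol and the fluoro member one of 4.5 kcal/mol; the fluoro member's is the lower by 4.2 kcal/mol. Set against B3LYP-D3(BJ)/def2-SVP, B3LYP-D3(BJ)/def2-TZVP moves the chloro member's barrier by +2.2 kcal/mol and the fluoro member's by +1.6 kcal/mol: the gap (the fluoro member's barrier less the chloro member's) goes from -3.6 kcal/mol to -4.2 kcal/mol and so moves by 0.6 kcal/mol. With 461 pairs of 357 reactions of this class counted, a single barrier moves by a median of 2.8 kcal/mol, the gap of a pair by a median of 0.4 kcal/mol, signs left aside; eight of ten gaps stay within 0.8 kcal/mol; of the 338 pairs whose gap is called at B3LYP-D3(BJ)/def2-SVP, the order at B3LYP-D3(BJ)/def2-TZVP is the same in 323, the reverse in none and too close to call in 15; this pair is among those counted. When a further pair of the class is taken up, carry the gap over from B3LYP-D3(BJ)/def2-SVP to B3LYP-D3(BJ)/def2-TZVP unchanged and allow 0.8 kcal/mol, which covers eight cases of ten; a single barrier is another matter: its median move, 2.8 kcal/mol, is at least twice the gap's, 0.4 kcal/mol; how true either level is lies outside these numbers. Here the gap moves by 0.6 kcal/mol, which is within the allowance of 0.8 kcal/mol; and the order stands: the lower barrier is the fluoro member's at B3LYP-D3(BJ)/def2-SVP and at B3LYP-D3(BJ)/def2-TZVP.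

How often such an estimate holds was counted on some computed cases of the class; for further cases it may hold less often.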